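You asked which bonds form and break in this step, and here it is: `CC(=O)N[C@@H](C[C:6](c1ccccc1)=[O:4])c1ccco1.[RuH:5]<-1<-2<-3<-4<-5<-6([N](S(C)(=O)=O)CC[NH2:3]6)<-[cH]6[c]1(C)[cH]5[cH]2[c]4(C(C)C)[cH]63>>CC(=O)N[C@@H](C[C@H:6](c1ccccc1)[OH:4])c1ccco1.[Ru:5]<-1<-2<-3<-4<-56(<-[cH]7[c]5([cH]4[cH]1[c]2([cH]73)C)C(C)C)[NH:3]CC[N]6S(C)(=O)=O`. As the drawing has it, C6-H5 and O4-H3 form, and Ru5-H5 and N3-H3 break. The step is the reduction of a carbonyl group by a ruthenium hydride and the amine bound beside it. The ketone is C6 doubly bonded to O4, with a phenyl ring on C6 and, on its other side, a chain ending at a carbon that bears an acetylamino group and a furan ring. Energies and coordinates were computed with the neural network potential OrbMol v2. Now turn to the metal partner, where H5 sits on Ru5 and H3 sits on N3, itself bonded to Ru5. Arrows in the drawing mark ligand atoms that lend electrons to the metal, and arrows from neighbouring carbons stand together for one side-on hold. In the starting complex Ru5 bears cymene and a mesylated ethylenediamine. The drawn end is an alcohol beside a ruthenium complex in which N3 stays on Ru5.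

The drawing leaves some questions open. Do the ketone and the complex lie apart or together before the step and after the step? At the start and at the end the two molecules form one complex. Which side of the ketone does the hydride meet? The aromatic ring on C6 points away from the ring ligand of Ru5, and the opposite arrangement was not computed. Do H3 and H5 move in one stage or in separate stages? A stop on the way, at an ion pair in which only the hydride has moved, is not ruled out by this method, and it would mean a second saddle point.

Now for the shape. No bond lengths are given for the start and the end, as too few were checked. Follow H5 first. Ru5-H5 comes to 1.81 Å in the transition structure, and C6-H5 measures 1.39 Å at the saddle point. Then follow H3. N3-H3 is 1.05 Å in the transition structure, and O4-H3 is 1.64 Å at the transition state. The atoms that stay bonded to each other come next. At the saddle point O4-C6 is 1.28 Å, and Ru5-N3 is 2.11 Å at the transition state. The angles along each path of transfer complete the picture. At the transition state the angle Ru5-H5-C6 comes to 154°, and the angle N3-H3-O4 is 162° at the saddle point.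

Last come the energies. OrbMol v2 aims to copy ωB97M-V/def2-TZVPD; a small network taught at this level on similar steps corrected its electronic energies. Zero-point energy is left out of the electronic energies, while a hydrogen moves in this step. Energies are gas-phase electronic energy, counted from the starting minimum. This step has a 15.7 kcal/mol barrier. Only one starting conformer and arrangement of the partners was followed. The end lies 6.4 kcal/mol above the start. From there this step carries a return barrier of 9.3 kcal/mol.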